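Two members to begin with, and nothing assumed about either. The formyl member is drawn as `O=C[C:2]([CH:5]=[CH2:7])=[CH2:8].C[C:1](c1ccccc1)=[S:4]>>C[C@:1]1(c2ccccc2)[CH2:7][CH:5]=[C:2](C=O)[CH2:8][S:4]1`, the methoxy member as `CO[C:2]([CH:5]=[CH2:7])=[CH2:8].C[C:1](c1ccccc1)=[S:4]>>CO[C:2]1=[CH:5][CH2:7][C@@:1](C)(c2ccccc2)[S:4][CH2:8]1`. What has to be known before any energy is worth asking for? First, what the labels say. In both drawings one partner is the same molecule, `C[C:1](=[S:4])c1ccccc1`, with a methyl group and a phenyl ring on C1 and a double bond between C1 and S4. The other partner is a diene, a chain of four carbons in the sequence C7, C5, C2, C8, with double bonds at C7-C5 and C2-C8. Two bonds form, C7-C1 and C8-S4, and the reacting atoms make a ring of six atoms. C1-S4 drops to a single bond, C7-C5 drops to a single bond, C2-C8 drops to a single bond, and C5-C2 rises to a double bond.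

Two further members share all of this: the methyl member, with the diene `[CH2:7]=[CH:5][C:2](=[CH2:8])C`, and the cyano member, with the diene `[CH2:7]=[CH:5][C:2](=[CH2:8])C#N`. What differs, then? One group, on C2. C2 is an inner carbon of the diene. It is bonded directly to C8, the atom that takes up S4, and it stands two bonds away from C7, the atom that takes up C1. The group lies on neither new bond, and the ring size and the partner bearing S4 stay as they are throughout.

How can the four be sorted from the drawings alone? By the atom that joins the group to C2, the formyl, cyano and methyl groups make one set, attached through carbon, and the methoxy group stands by itself, attached through oxygen. Within the first set, the attached carbon has a double bond to oxygen in the formyl group and a triple bond to nitrogen in the cyano group, while in the methyl group it carries three hydrogens.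

How high is each barrier, and what changes from member to member along with it? Before any energy, a convention: the setting, unless another is named: electronic energy, ωB97M-V/def2-TZVP//B3LYP-D3(BJ)/def2-SVP, the gas phase, with a barrier measured from the separated molecules. In rising order of the barrier in electronic energy above the separated molecules at ωB97M-V/def2-TZVP//B3LYP-D3(BJ)/def2-SVP in the gas phase: the formyl member, 10.6 kcal/mol; the cyano member, 13.2 kcal/mol, and the methyl member, 14.0 kcal/mol, about the same; the methoxy member, 15.1 kcal/mol. The span of these values is a range of 4.5 kcal/mol between the lowest and the highest value of the barrier in electronic energy above the separated molecules at ωB97M-V/def2-TZVP//B3LYP-D3(BJ)/def2-SVP in the gas phase in the series. A careful reader asks next whether that span belongs to one treatment of the energy alone. For the same structures the calculation also provides a range of 5.9 kcal/mol between the lowest and the highest value of the barrier in electronic energy above the separated molecules at B3LYP-D3(BJ)/def2-SVP in the gas phase in the series. The formyl member there has a 2.8 kcal/mol barrier in electronic energy above the separated molecules at B3LYP-D3(BJ)/def2-SVP in the gas phase for the formyl member. The methoxy member there has an 8.7 kcal/mol barrier in electronic energy above the separated molecules at B3LYP-D3(BJ)/def2-SVP in the gas phase for the methoxy member.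

From here on, one quantity at a time, each for all four members. Now the reaction energies. In rising order of the reaction energy in electronic energy between the separate, relaxed molecules of the two sides at ωB97M-V/def2-TZVP//B3LYP-D3(BJ)/def2-SVP in the gas phase: the formyl member, -43.2 kcal/mol; the cyano member, -40.1 kcal/mol; the methyl member, -38.8 kcal/mol; the methoxy member, -33.9 kcal/mol. Does the reaction energy go along with the barrier here? Among the four members, in every pair that differs in both, the lower barrier in electronic energy above the separated molecules at ωB97M-V/def2-TZVP//B3LYP-D3(BJ)/def2-SVP in the gas phase goes with the lower reaction energy between the separate, relaxed molecules of the two sides.

Next, the transition state itself. How long is the forming bond at the carbon end of the thione partner? In rising order of the length of C7-C1 at the transition state: the methoxy member, 2.33 Å; the methyl member, 2.37 Å; the formyl member, 2.72 Å; the cyano member, 2.76 Å. And the C7-C1 distance at the transition state, does it go with the barrier? Among the four members, in four of the five pairs that differ in both, the lower barrier in electronic energy above the separated molecules at ωB97M-V/def2-TZVP//B3LYP-D3(BJ)/def2-SVP in the gas phase goes with the longer C7-C1 distance at the transition state, in the other one with the shorter.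

Bond orders and charges need a definition: by bond order is meant the Wiberg bond order in the IAO basis, by charge the IAO charge, at B3LYP-D3(BJ)/def2-SVP. How far have the two new bonds come in each member? On average the two forming bonds stand at 44% of their change in bond order at the transition state of the formyl member, and on average the two forming bonds stand at 41% of their change in bond order at the transition state of the cyano member. For the other two, on average the two forming bonds stand at 40% of their change in bond order at the transition state of the methoxy member, and on average the two forming bonds stand at 37% of their change in bond order at the transition state of the methyl member. What word does each transition state earn on that path? The transition state of the formyl member is central, and the transition state of the cyano member is central. In the same way, the transition state of the methyl member is early, and the transition state of the methoxy member is early.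

An average can hide two bonds that stand apart, so the next thing to ask for is how evenly they change. In rising order of the synchronicity at the transition state: the cyano member, 0.45, and the formyl member, 0.46, about the same; the methoxy member, 0.82, and the methyl member, 0.84, about the same. Which of the two new bonds has come further in the formyl and cyano members? At the transition state of the formyl member, C8-S4 is further along than C7-C1. Then, for the other member of that pair, at the transition state of the cyano member, C7-C1 is less advanced than C8-S4.

There remain the charges, atom by atom, beginning with the two outer carbons of the diene. What does C7 carry? In rising order of the charge on C7 at the transition state: the cyano member, -0.29 e, and the formyl member, -0.28 e, about the same; the methyl member, -0.25 e, and the methoxy member, -0.24 e, about the same. What does C8 carry? In rising order of the charge on C8 at the transition state: the methoxy member, -0.32 e; the cyano member, -0.25 e, and the formyl member, -0.25 e, and the methyl member, -0.25 e, about the same. Then the atom of the other partner that meets C8. In rising order of the charge on S4 at the transition state: the methyl member, -0.05 e, and the methoxy member, -0.04 e, about the same; the cyano member, 0.12 e, and the formyl member, 0.13 e, about the same. And the charge on S4 at the transition state, does it go with the barrier? Among the four members, in every pair that differs in both, the lower barrier in electronic energy above the separated molecules at ωB97M-V/def2-TZVP//B3LYP-D3(BJ)/def2-SVP in the gas phase goes with the more positive charge on S4 at the transition state; in two further pairs the barrier differs though that charge does not.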